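`CO/[CH:3]=[CH:4]\[O:7][CH2:5][C:8]#[CH:1]`

One bond has to be made and one has to be broken: C3-C1 forms and O7-C5 breaks. The reactant is `CO/[CH:3]=[CH:4]\[O:7][CH2:5][C:8]#[CH:1]`, and the product is `CO[C@H:3]([CH:1]=[C:8]=[CH2:5])[CH:4]=[O:7]`. In the reactant, C3 carries the methoxy group and is doubly bonded to C4. C4 is joined through O7 to the methylene carbon C5, and C5 carries the alkyne C8-C1. Four further bonds change in the same step. C4-O7 rises to a double bond, and C3-C4 drops to a single bond. C5-C8 rises to a double bond, and C8-C1 drops to a double bond. The unit C3, C4, O7 thus enters as an enol ether and leaves as an aldehyde, with the methoxy group remaining on C3. The unit C5, C8, C1 enters as a methylene group on an alkyne and leaves as an allene, now attached to C3 through C1. At the transition state the reacting atoms C3, C4, O7, C5, C8 and C1 form a ring of six atoms.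

Three questions are open. Where along the path does the transition state lie? How high is the barrier? Do the making and the breaking of the two bonds happen together or one after the other?

What follows is electronic energy at B3LYP-D3(BJ)/def2-SVP in the gas phase wherever nothing else is named, with each barrier counted from the minimum at the reactant end of the path. By bond order is meant the Wiberg bond order in the IAO basis, by charge the IAO charge.

The atoms to look at along the path are C3 and C1, which have to meet, and O7 and C5, which have to part. 23% into the stretch of the path in which the bonds change, the electronic energy at B3LYP-D3(BJ)/def2-SVP in the gas phase stands at 22.8 kcal/mol above the minimum at the reactant end of the path; C3-C1 is 2.54 Å long (bond order 0.12), O7-C5 is 1.76 Å long (0.63).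

The next place of interest is the summit of the path, the transition state itself. In the calculation, the transition state comes at 37% of the stretch of the path in which the bonds change, and judged by how far the bond changes have come, the transition state is early. O7-C5 is further along than C3-C1 at the transition state. The climb to this saddle point comes out as a barrier of 25.2 kcal/mol in electronic energy above the minimum at the reactant end of the path at B3LYP-D3(BJ)/def2-SVP in the gas phase, and as a barrier of 31.9 kcal/mol in electronic energy above the minimum at the reactant end of the path at ωB97M-V/def2-TZVP//B3LYP-D3(BJ)/def2-SVP in the gas phase.

Where does each of the two bonds pass the midpoint of its change? O7-C5 reaches half of its change at 33% of the stretch of the path in which the bonds change, and C3-C1 reaches half of its change at 61% of that stretch.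

The remaining place to look at is the end of the stretch, where the new carbon-carbon bond links the aldehyde fragment to the allene fragment. 100% into the stretch of the path in which the bonds change, the electronic energy at B3LYP-D3(BJ)/def2-SVP in the gas phase stands at 6.5 kcal/mol below the minimum at the reactant end of the path; C3-C1 is 1.61 Å long (bond order 0.89), O7-C5 is 2.51 Å long (0.02).

As for the sequence of the two bonds, along the path the bonds change in one stage, and along the path C3-C1 lags behind O7-C5.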